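What could the forecaster see? Only drawn structures, the list of bonds that change, and the question. No energy, no distance, no charge. I start from the same place.

The open chain is `C/[N:7]=[C:6](N)/[C:4](N)=[CH:1]\N`. The closed form is `C[N:7]1[C:6](N)=[C:4](N)[CH:1]1N`. I trace the chain: N7 is double bonded to C6, C6 is joined to C4, C4 is double bonded to C1. N7 carries a methyl group. C6, C4 and C1 each carry an amino group. In the product N7 is tied to C1, so a ring of four atoms is drawn. C1-N7 forms. C4-C1 drops to a single bond. C6-C4 rises to a double bond. C6-N7 drops to a single bond. One new bond, and the two double bonds give way to a single one in the middle. That is all the drawing tells me.

Now the forecaster's line of thought. The forecaster reasoned that closing a small ring out of an open conjugated chain should cost the chain its delocalisation. It reasoned that the closed form should lie above the open one. The barrier was therefore expected to be above that of a closure to a roomier ring. The forecaster thought the amino groups would weaken the double bonds that have to give way, and that this would take a little off the barrier. From the unfavourable closed form the forecaster concluded that the transition state should be late, with the ring largely built. For the forming bond it expected a length somewhat under that of a carbon-carbon closure, since nitrogen was thought to be the smaller atom.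

Now I turn to the calculation. I commit to geometry before energy. The reacting atoms form a ring of four atoms at the saddle point, and the vibrational analysis there has a single imaginary frequency of 405i cm-1. As for the course of the closure, the path runs in one stage. How far apart are the two ends at the top? The optimised saddle point has a C1-N7 distance of 2.17 Å at the transition state. On that distance, the forecast of 2.02 Å for C1-N7 was 0.15 Å too short, which counts as a hit. For scale, the closed ring shows a C1-N7 distance of 1.55 Å at the product end of the path.

Next question: how far have the bonds come? A word on terms: by bond order is meant the Wiberg bond order in the IAO basis, by charge the IAO charge, at B3LYP-D3(BJ)/def2-SVP. The new contact carries a C1-N7 bond order of 0.39 at the transition state. The old double bond of the alkene end stands at a C4-C1 bond order of 1.15. The middle bond and the imine bond come out as a C6-C4 bond order of 1.35 and a C6-N7 bond order of 1.35. As a share of its whole change, C1-N7 has covered 41% of the way to its product bond order. The blind forecast that the transition state would be late does not hold: the transition state is central.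

The charges at the two ends are quick to check. For the carbon end I find -0.01 e on C1 at the reactant end of the path and 0.10 e on C1 at the transition state. The nitrogen end has -0.41 e on N7 at the reactant end of the path and -0.40 e on N7 at the transition state.

Only the energies remain. The convention: barriers are counted from the minimum at the reactant end of the path; unless something else is named they are given in electronic energy, in the gas phase, at ωB97M-V/def2-TZVP//B3LYP-D3(BJ)/def2-SVP. From open chain to ring, the closure has a reaction energy in electronic energy between the minima at the two ends of the path at ωB97M-V/def2-TZVP//B3LYP-D3(BJ)/def2-SVP in the gas phase that comes to 27.3 kcal/mol. Then the height of the saddle point. One functional yields a barrier in electronic energy above the minimum at the reactant end of the path at B3LYP-D3(BJ)/def2-SVP in the gas phase that comes to 52.0 kcal/mol. A second one yields a barrier in electronic energy above the minimum at the reactant end of the path at M06-2X/def2-TZVP//B3LYP-D3(BJ)/def2-SVP in the gas phase that comes to 53.7 kcal/mol. The third result is a barrier in electronic energy above the minimum at the reactant end of the path at ωB97M-V/def2-TZVP//B3LYP-D3(BJ)/def2-SVP in the gas phase that comes to 51.8 kcal/mol. Against this height, the blind forecast of 36.0 kcal/mol for the barrier in electronic energy above the minimum at the reactant end of the path at ωB97M-V/def2-TZVP//B3LYP-D3(BJ)/def2-SVP in the gas phase was 15.8 kcal/mol too low.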